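The bonds that have to be made and broken carry their atom labels in the reaction as drawn: `c1ccc([C:9]([CH:10]=[C:5]=[O:7])=[O:2])cc1.c1csc([CH:1]=[O:4])c1>>c1ccc([C:9]2=[CH:10][C:5](=[O:7])[O:4][C@H:1](c3cccs3)[O:2]2)cc1`. As drawn, from left to right, this step is a [4+2] cycloaddition of an alpha-oxoketene with a carbonyl compound to a 1,3-dioxin-4-one. The left side holds two molecules. One is benzoylketene, `[O:7]=[C:5]=[CH:10][C:9](=[O:2])c1ccccc1`, an open chain in which a phenyl ketone carbonyl is attached to a ketene unit; O2 is the ketone oxygen on C9, C10 is the ketene carbon that bears a hydrogen, and C5 is the central ketene carbon, with O7 as its oxygen. The other is the thiophene aldehyde `[O:4]=[CH:1]c1cccs1`, with C1 as the aldehyde carbon and O4 as the aldehyde oxygen. The right side holds one molecule, `[O:7]=[C:5]1[CH:10]=[C:9](c2ccccc2)[O:2][C@@H:1](c2cccs2)[O:4]1`, a six-membered ring with two oxygen atoms in it. Two bonds form: O2-C1 between the ketone oxygen and the aldehyde carbon, and C5-O4 between the central ketene carbon and the aldehyde oxygen. The drawing shows no bond that breaks outright; what is gone is double-bond character. O2-C9 drops to a single bond, C10-C5 drops to a single bond, and C1-O4 drops to a single bond. C9-C10 rises to a double bond, and the phenyl group on C9 stands on one end of it. In the product C1 is an acetal carbon bearing the thiophene ring and a hydrogen; it is a stereocentre, drawn as one enantiomer. C5 is an ester carbon, with O7 as the carbonyl oxygen outside the ring. Throughout this class two molecules become one; a reaction energy here is the product side's energy less the reactant side's, taken between the separate, relaxed molecules of the two sides; the geometries, the harmonic frequencies and the energies all come from one level, B3LYP-D3(BJ)/def2-SVP in the gas phase. The correction of this step is +4.7 kcal/mol: its reaction energy is -27.5 kcal/mol in electronic energy and -22.8 kcal/mol with zero-point energy. Every vibration keeps some energy even at absolute zero, its zero-point energy; two molecules end as one, so free motion has turned into further vibrations, and the product side holds more zero-point energy. Over all 22,029 computed steps in which two molecules become one, whatever their class, none larger than 28 non-hydrogen atoms, the correction has a median of +4.5 kcal/mol, and four in five lie between +3.4 kcal/mol and +5.6 kcal/mol; for a step whose class is not counted, that gives: electronic reaction energy plus 4.5 kcal/mol, margin 1.1 kcal/mol. That margin comes from the classes counted, most of them cycloadditions, and holds less often outside them. Narrowed to this class (473 counted steps) the median correction is +5.1 kcal/mol and four in five fall between +4.4 kcal/mol and +6.4 kcal/mol; this step lies inside that range. For a further step of the class: add 5.1 kcal/mol to its electronic reaction energy to obtain the one with zero-point energy; margin 1.3 kcal/mol (how far that range reaches from its median); neither margin says how accurate a reaction energy is at this level: each measures the spread of the correction. For this step the count of molecules alone leads to -23.0 kcal/mol, the calculation to -22.8 kcal/mol: a gap of 0.2 kcal/mol, inside the count's margin of 1.1 kcal/mol. With the class's median instead, -27.5 kcal/mol plus 5.1 kcal/mol makes -22.4 kcal/mol, 0.4 kcal/mol away from the computed -22.8 kcal/mol, inside the class's margin of 1.3 kcal/mol; on this step the rule by the count of molecules is the closer of the two.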